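In `CC[C:5](=[O:2])[N-:6][N+:4]#[C:9]c1ccccc1>>CC[c:5]1[o:2][c:9](-c2ccccc2)[n:4][n:6]1` one new bond has to be made, C9-O2, and no bond is broken outright. The reactant is an open chain with two formal charges: N6 carries the negative one and N4 the positive one. N6 is joined to N4 by a single bond and to C5, the carbonyl carbon of a propanoyl group. C5 holds a double bond to O2 and bears an ethyl group. N4 is joined to C9 by a triple bond, and C9 bears a phenyl ring. The atoms O2, C5, N6, N4 and C9 follow one another along the chain, with O2 and C9 at its two ends, unbonded to each other in the reactant. In one step, O2 attacks C9 and the new C9-O2 bond closes the chain. In the same step, C5-O2 drops to a single bond, N6-C5 rises to a double bond, and the triple bond C9-N4 becomes a double bond. The product is neutral and has a new ring of five atoms. O2 now stands between C5 and C9 as the ring oxygen.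

Of this reaction's class 30 reactions are computed by us and summarised on a card (the numbers of one class's reactions, counted together); each is, as drawn, a ring closure of an N-acyl nitrile imine to a 1,3,4-oxadiazole; without exception they start from a nitrile imine whose nitrile carbon bears a carbon group and whose end nitrogen bears an acyl group, an alkoxycarbonyl group or a carbonyl group with a group bound through sulfur. All energies here are electronic, at ωB97M-V/def2-TZVP//B3LYP-D3(BJ)/def2-SVP in the gas phase, and a barrier is measured from the minimum at the reactant end of the path. The card's barriers have a median of 4.9 kcal/mol; eight of ten lie between 4.3 kcal/mol and 5.7 kcal/mol. With each member left out in turn, the median of the others misses its barrier by 0.6 kcal/mol on the mean and comes within two kcal/mol for 93% of them. The card's estimate for this reaction, made without it, comes to 4.9 kcal/mol. For this reaction the calculation gives a barrier of 4.9 kcal/mol. Against the card's middle eight tenths this barrier lies inside the span. The estimate meets the calculated barrier to the tenth; the card's mean error is 0.6 kcal/mol. At the saddle point, eight of ten of the card's reactions show C9-O2 at 2.26 Å to 2.33 Å; estimate 2.32 Å, calculation 2.32 Å.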